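`Cl[C:9]#[N+:5][N-:6]c1ccccc1.COC(=O)OC[C:2]#[CH:1]>>COC(=O)OC[c:2]1[n:6](-c2ccccc2)[n:5][c:9](Cl)[cH:1]1`

`Cl[C:9]#[N+:5][N-:6]c1ccccc1.COCC[C:2]#[CH:1]>>COCC[c:2]1[n:6](-c2ccccc2)[n:5][c:9](Cl)[cH:1]1`

One class holds both reactions shown: taken from left to right as drawn, either one is a 1,3-dipolar cycloaddition of a nitrile imine to an alkyne.

The single change between the two reactions lies in the alkyne: in the methoxycarbonyloxy member the methylene carbon on C2 bears a methoxycarbonyloxy group, and in the methoxymethyl member that methylene carbon bears a methoxymethyl group. On the left-hand side of each reaction stand two molecules. One is a nitrile imine, common to both members, with chlorine on C9, a phenyl ring on N6, C9 triply bonded to N5, a formal positive charge on N5 and a formal negative charge on N6. The other is a terminal alkyne whose triple bond joins C1, which carries hydrogen, to C2, which carries the substituted methylene. On the right-hand side of each reaction stands one molecule, a pyrazole. Two bonds form, C9-C1 and N6-C2, and they close a ring of five atoms: C1, C2, N6, N5 and C9. The two triple bonds of the left-hand side are gone, with C9 still bonded to N5 and C1 still bonded to C2 as ring neighbours, and the two formal charges are gone as well. One methylene carbon stands between the changed group and C2, on the left-hand side at the alkyne and on the right-hand side at the ring.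

The reaction energies compared are electronic ones, from the single level B3LYP-D3(BJ)/def2-SVP; structures are not part of the comparison: reactants and products are the gas-phase ones in both media; one definition serves both members: right-hand side less left-hand side, taken between the separate, relaxed molecules of the two sides; two reaction energies within 1.0 kcal/mol of each other are too close to call; otherwise the more negative one is named as the lower.

For the reaction energy in the gas phase the calculation returns -117.0 kcal/mol for the methoxycarbonyloxy member and -114.2 kcal/mol for the methoxymethyl member; the methoxycarbonyloxy member's reaction energy is the lower of the two, by 2.8 kcal/mol.

Taken in a conductor-like polarizable continuum model of toluene, the reaction energy is -115.7 kcal/mol in the methoxycarbonyloxy member's case and -113.7 kcal/mol in the methoxymethyl member's; the two differ by 2.0 kcal/mol, with the methoxycarbonyloxy member the lower.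

The difference, the methoxymethyl member's reaction energy less the methoxycarbonyloxy member's, is itself a reaction energy: that of a formal exchange, the methoxymethyl member's reaction run forwards and the methoxycarbonyloxy member's run backwards.

The step from the gas phase to the conductor-like model of toluene changes the reaction energy of the methoxycarbonyloxy member by +1.3 kcal/mol and that of the methoxymethyl member by +0.5 kcal/mol; the difference was +2.8 kcal/mol and becomes +2.0 kcal/mol: a change of 0.8 kcal/mol.

For this class the count runs over 114 pairs, which draw on 136 reactions: the median shift of a reaction energy is 0.8 kcal/mol in size, the median change of a difference 0.3 kcal/mol; eight in ten differences change by 0.7 kcal/mol or less; ranking is possible in the gas phase for 87 pairs: in the conductor-like model of toluene the ranking comes out the same in 83, opposite in none, too close to call in 4; this pair was itself counted.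

If the pair is a new one of this class, take the difference as it stands in the gas phase and use that value in the conductor-like model of toluene: eight pairs out of ten stay within 0.7 kcal/mol; of the 87 ranked pairs the ranking survives in 83; the 0.3 kcal/mol of a difference compares with 0.8 kcal/mol for a reaction energy on its own: at least double; the counts compare one setting with the other and give no verdict on the continuum model.

This pair's own difference changes by 0.8 kcal/mol between the two settings, outside the rule's 0.7 kcal/mol; in the gas phase as in the conductor-like model of toluene, the lower reaction energy belongs to the methoxycarbonyloxy member.

How often such an estimate holds was counted on some computed cases of the class; for further cases it may hold less often.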